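Start with the bonds in `COC[C:6]#[N+:1][N-:8]/[C:5](OC)=[N:2]/C>>COC[c:6]1[n:2](C)[c:5](OC)[n:8][n:1]1`. C6-N2 has to form, and it is the one new bond of the step. Around it the drawing rearranges: C5-N2 drops to a single bond, N8-C5 gains double-bond character, and C6-N1, drawn triple on the left, stands as a ring bond on the right. The product carries a five-membered ring with a methyl group on one nitrogen.

The step drawn here, read from left to right, is a ring closure of an N-imidoyl nitrile imine to a 4H-1,2,4-triazole.

What is open here? How high is the barrier to this closure, and when you quote it, which number do you mean? Does that number move when you change the kind of energy, the method or the medium?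

You need a reference point for all of this. The level is ωB97M-V/def2-TZVP//B3LYP-D3(BJ)/def2-SVP in the gas phase, the energies are given in electronic energy and a barrier is counted from the reactant at its lowest located minimum, unless something else is named. So how high is the saddle point? The closure has a 4.3 kcal/mol barrier in electronic energy above the reactant at its lowest located minimum at ωB97M-V/def2-TZVP//B3LYP-D3(BJ)/def2-SVP in the gas phase.

Now go through the kinds of energy, one at a time. Zero-point energy is the vibrational energy that a molecule keeps even at absolute zero. Include it, and the step has a 3.7 kcal/mol barrier in electronic energy with zero-point energy above the reactant at its lowest located minimum at ωB97M-V/def2-TZVP//B3LYP-D3(BJ)/def2-SVP in the gas phase.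

What about enthalpy? The calculation arrives at a 3.3 kcal/mol barrier in enthalpy above the reactant at its lowest located minimum at ωB97M-V/def2-TZVP//B3LYP-D3(BJ)/def2-SVP in the gas phase.

Next comes free energy, with every mode treated as harmonic, and here you find a 3.9 kcal/mol barrier in free energy (harmonic, 1 atm) above the reactant at its lowest located minimum at ωB97M-V/def2-TZVP//B3LYP-D3(BJ)/def2-SVP in the gas phase.

Treat the low modes after Grimme, and the closure has a 4.0 kcal/mol barrier in free energy (low modes after Grimme, 1 atm) above the reactant at its lowest located minimum at ωB97M-V/def2-TZVP//B3LYP-D3(BJ)/def2-SVP in the gas phase.

One choice remains, the standard state. Keep the Grimme treatment, and the step has a 4.0 kcal/mol barrier in free energy (low modes after Grimme, 1 M) above the reactant at its lowest located minimum at ωB97M-V/def2-TZVP//B3LYP-D3(BJ)/def2-SVP in the gas phase.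

What happens if you leave the geometries alone and change the method? Put the methods side by side: with the saddle point and the minima on both sides kept as optimised at B3LYP-D3(BJ)/def2-SVP, the barrier in electronic energy above the reactant at its lowest located minimum in the gas phase comes to 6.3 kcal/mol at B3LYP-D3(BJ)/def2-SVP, 5.5 kcal/mol at B3LYP-D3(BJ)/6-31G(d), 6.2 kcal/mol at PBE0-D3(BJ)/def2-SVP, 5.6 kcal/mol at ωB97X-D/def2-TZVP and 4.3 kcal/mol at ωB97M-V/def2-TZVP.

Does the medium move the barrier? Take acetonitrile first: at B3LYP-D3(BJ)/def2-SVP, in electronic energy, a conductor-like polarizable continuum model of acetonitrile in place of the gas phase moves the barrier, counted from the reactant at its lowest located minimum, by 0.1 kcal/mol: the two values count as about the same. Toluene comes next: at B3LYP-D3(BJ)/def2-SVP, in electronic energy, a conductor-like polarizable continuum model of toluene in place of the gas phase moves the barrier, counted from the reactant at its lowest located minimum, by 0.1 kcal/mol: the two values count as about the same.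

Where does the step lead? The closure has a reaction energy of -48.8 kcal/mol in electronic energy between the minima at the two ends of the path at B3LYP-D3(BJ)/def2-SVP in the gas phase. The step shows a reaction energy of -57.1 kcal/mol in electronic energy between the minima at the two ends of the path at ωB97M-V/def2-TZVP//B3LYP-D3(BJ)/def2-SVP in the gas phase.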